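I start at the reactant end, with every bond as drawn. The molecule is `CC(=O)N[C@@H](C)OO`, and with labels on the reacting atoms it is `C[C:5](=O)[NH:8][C@@H:4](C)[O:3]O`. I read the connections. N8 carries one hydrogen and sits between two carbons. One is C5, the carbonyl carbon of the acetyl group. The other is C4, which bears a methyl group, a hydrogen and O3. O3 is the inner oxygen of the hydroperoxy group.

Now the products. They are `[H]/[N:8]=[CH:4]\C` and `C[C:5](=O)[O:3]O`. I compare atom by atom. O3 is bonded to C5 in the peracid, so C5-O3 forms. The amide link is gone, so N8-C5 breaks. The imine carbon has no oxygen left, so C4-O3 breaks. C4-N8 rises to a double bond. The hydroperoxy group moves as a whole from C4 to C5, and the acetyl group leaves nitrogen.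

The reacting atoms are C4, O3, C5 and N8. At the transition state they form a ring of four atoms.

I write down my questions. Do the three bonds change in one go or in some sequence? Where on the path does the transition state lie? How high is the barrier?

Two conventions come in here, and then I walk. For the bonds, bond orders are Wiberg bond orders in the IAO basis. For the energies, barriers are counted from the minimum at the reactant end of the path; unless something else is named they are given in electronic energy, in the gas phase, at B3LYP-D3(BJ)/def2-SVP.

I look at the start of the stretch. What I want to see is how distant O3 still is from C5, and how the two bonds that must go are holding. In the calculation, 1% into the stretch of the path in which the bonds change, the electronic energy at B3LYP-D3(BJ)/def2-SVP in the gas phase stands at 16.3 kcal/mol above the minimum at the reactant end of the path; C5-O3 is 2.54 Å long (bond order 0.01), N8-C5 is 1.39 Å long (1.12), C4-O3 is 1.45 Å long (0.92).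

Next the sequence. O3 has to let go of C4 and take hold of C5. Which of these happens first? The computed path settles it: along the path C4-O3 changes before C5-O3. I ask the same of the two bonds that break, and along the path C4-O3 changes before N8-C5.

Now the position of the top. Going by the calculation, the transition state comes at 51% of the stretch of the path in which the bonds change. I look at the four-atom ring at that place, with O3 between its old carbon and its new one. There, 51% into the stretch of the path in which the bonds change, the electronic energy at B3LYP-D3(BJ)/def2-SVP in the gas phase stands at 55.1 kcal/mol above the minimum at the reactant end of the path; C5-O3 is 1.85 Å long (bond order 0.44), N8-C5 is 1.52 Å long (0.82), C4-O3 is 2.24 Å long (0.26).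

That brings me to the height. The path's own level yields a 55.1 kcal/mol barrier in electronic energy above the minimum at the reactant end of the path at B3LYP-D3(BJ)/def2-SVP in the gas phase. A single-point energy on the same geometries puts beside it a 57.3 kcal/mol barrier in electronic energy above the minimum at the reactant end of the path at ωB97M-V/def2-TZVP//B3LYP-D3(BJ)/def2-SVP in the gas phase.

I go on to the product end. What to look at now is the peracid's new link at C5, and the distances from the imine's N8 and C4 to the fragment they have given up. At this end, 99% into the stretch of the path in which the bonds change, the electronic energy at B3LYP-D3(BJ)/def2-SVP in the gas phase stands at 31.3 kcal/mol above the minimum at the reactant end of the path; C5-O3 is 1.39 Å long (bond order 0.97), N8-C5 is 2.45 Å long (0.06), C4-O3 is 2.90 Å long (0.00).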